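Let us look at what is drawn on the board: `COC(=O)C[N+:9](=[CH2:6])[O-:2].FC(F)[C:4]#[CH:5]>>COC(=O)C[N:9]1[CH2:6][C:4](C(F)F)=[CH:5][O:2]1`. In the left-hand molecule, C6 is a methylene end, double-bonded to N9. N9 bears the formal plus charge, and it also carries O2, with its formal minus charge, and a methylene that leads on to a methyl ester group. In the right-hand molecule, C4 and C5 share a triple bond. C4 carries a difluoromethyl group and C5 carries a hydrogen. Partner A is `[CH2:6]=[N+:9]([O-:2])CC(=O)OC`, which bears O2, C6 and N9, and partner B is `[CH:5]#[C:4]C(F)F`, which bears C4 and C5. The step drawn here, read from left to right, is a 1,3-dipolar cycloaddition of a nitrone to an alkyne.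

Comparing the two sides of the arrow, we see two bonds form, C6-C4 and O2-C5. C6-N9 drops to a single bond, C4-C5 drops to a double bond, and the product is drawn with a five-membered ring. A word on our yardstick: the charges are IAO charges and the bond orders are of Wiberg's kind, in the IAO basis, at B3LYP-D3(BJ)/def2-SVP.

What should we look for at the saddle point? The forecaster reasoned that C6-C4 would be the further along of the two new bonds, since C6 would carry the larger coefficient and C4 would be the more polarizable alkyne carbon. The forecaster expected O2-C5 to form more slowly and to stay the longer of the two distances at the saddle. The forecaster reasoned that the linear alkyne would have to bend on the way up, and that this would add to the barrier.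

Now the saddle point itself. The optimised structure has 2.27 Å for C6-C4 and 2.10 Å for O2-C5 at the transition state. The forecast of 2.22 Å for C6-C4 is 0.05 Å shorter than the calculated value and counts as a hit. The forecast of 2.32 Å for O2-C5 is 0.22 Å longer than the calculated value. For scale, the path ends with C6-C4 measuring 1.51 Å at the product end of the path and O2-C5 measuring 1.36 Å.

How far along are the two new bonds at that point? The calculation finds that the bond order of C6-C4 at the transition state, 0.29, and that of O2-C5, 0.32, are about the same, and on average the two forming bonds stand at 28% of their change in bond order at the transition state. On their relative progress, the blind forecast that C6-C4 would be further along than O2-C5 at the transition state does not hold: C6-C4 and O2-C5 are about equally far along at the transition state. Placing the saddle on the path, this is an early transition state, and the path runs in one stage.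

Which way does charge flow between the two molecules? In the calculation, partner A has given up 0.10 e of charge at the transition state, and partner B has taken up 0.10 e of charge at the transition state. On the orbital side, the gap from the HOMO of partner A to the LUMO of partner B at B3LYP-D3(BJ)/def2-SVP, 6.0 eV, is smaller than the gap from the HOMO of partner B to the LUMO of partner A at B3LYP-D3(BJ)/def2-SVP, 7.7 eV.

How high is the climb? Energies are given in free energy (low modes after Grimme, 1 M) at ωB97M-V/def2-TZVP//B3LYP-D3(BJ)/def2-SVP in the gas phase, unless something else is named, and a barrier is counted from the complex of the two partners. Our saddle point stands at a barrier of 14.2 kcal/mol in free energy (low modes after Grimme, 1 M) above the complex of the two partners at ωB97M-V/def2-TZVP//B3LYP-D3(BJ)/def2-SVP in the gas phase. The blind forecast of 20.5 kcal/mol for the barrier in free energy (low modes after Grimme, 1 M) above the complex of the two partners at ωB97M-V/def2-TZVP//B3LYP-D3(BJ)/def2-SVP in the gas phase lies 6.3 kcal/mol over the calculated value.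

What does it take to bend each partner into shape? The electronic distortion energy of partner A at B3LYP-D3(BJ)/def2-SVP in the gas phase, 10.8 kcal/mol, is larger than that of partner B, 9.0 kcal/mol. Against that cost stands an electronic interaction energy of -17.3 kcal/mol between the two distorted partners at the transition state at B3LYP-D3(BJ)/def2-SVP in the gas phase.

Where does the step end? The path closes with a -47.5 kcal/mol reaction energy in free energy (low modes after Grimme, 1 M) between the minima at the two ends of the path at ωB97M-V/def2-TZVP//B3LYP-D3(BJ)/def2-SVP in the gas phase.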